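`O=S(=O)(c1ccccc1)[N:6]=[N+:9]=[N-:4].CC(=O)O[CH:5]=[CH2:1]>>CC(=O)O[C@@H:5]1[N:6](S(=O)(=O)c2ccccc2)[N:9]=[N:4][CH2:1]1`

`O=S(=O)(c1ccccc1)[N:6]=[N+:9]=[N-:4].N#CC[CH:5]=[CH2:1]>>N#CC[C@H:5]1[N:6](S(=O)(=O)c2ccccc2)[N:9]=[N:4][CH2:1]1`

Each of the two reactions drawn here, read from left to right, is a 1,3-dipolar cycloaddition of an azide to an alkene.

Same in both: the azide and the atoms that react. The azide is benzenesulfonyl azide, a phenyl ring on a sulfonyl sulfur, with N6 bonded to that sulfur, N9 in the middle of the chain with the formal plus charge, and N4 at the end with the formal minus charge. In the alkene partner C5 and C1 are joined by a double bond; C1 is a bare methylene end, and C5 carries one hydrogen and the group. N6-C5 forms and N4-C1 forms, two new bonds that tie the ends of the azide chain to the two alkene carbons. The sulfonyl-bearing N6 goes to C5, and N4 goes to the methylene end C1. No bond is drawn as breaking. C5-C1 drops to a single bond, and N6-N9 drops to a single bond.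

The one change is the group on C5, an atom that gains a bond in the reaction. In the acetoxy member the alkene is vinyl acetate: an ester oxygen is bonded directly to C5, and that oxygen carries an acetyl group. In the cyanomethyl member the alkene is allyl cyanide: a methylene carbon is bonded directly to C5, and that carbon carries the cyano group.

Each product is a five-membered ring running C5, N6, N9, N4, C1, a triazoline with the phenylsulfonyl group on N6, a double bond between N9 and N4, and the varied group on C5, now a stereocentre.

Two barriers that lie 1.0 kcal/mol or less apart count as too close to call; every barrier below is computed at B3LYP-D3(BJ)/def2-SVP in the gas phase; the zero of both barriers is the separated molecules; no structure is optimised anew for the other kind of energy: geometries and harmonic frequencies are those of B3LYP-D3(BJ)/def2-SVP; a free energy here means 298.15 K and an ideal gas at 1 atm for every molecule; at the saddle point the two molecules move as one: of two molecules' translation and rotation only one molecule's is left, and the free energy counts that loss where the electronic energy does not.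

In electronic energy, the acetoxy member has a barrier of 8.1 kcal/mol and the cyanomethyl member one of 9.7 kcal/mol; the gap is 1.6 kcal/mol, and the lower barrier is the acetoxy member's.

The barriers in free energy are 23.8 kcal/mol for the acetoxy member and 24.3 kcal/mol for the cyanomethyl member; with 0.5 kcal/mol between the two, the barriers are too close to call.

With the change of the kind of energy the acetoxy member's barrier moves by +15.7 kcal/mol and the cyanomethyl member's by +14.6 kcal/mol; the gap between the two, counted as the cyanomethyl member's barrier less the acetoxy member's, changes from +1.6 kcal/mol to +0.5 kcal/mol, by 1.1 kcal/mol.

For the 490 pairs counted in this class, which 505 reactions make up, the same change of the kind of energy moves a barrier by 13.8 kcal/mol in the median and a pair's gap by 0.5 kcal/mol, sizes without sign; eight of ten gaps move by 1.0 kcal/mol or less; among the 278 pairs with a called gap in electronic energy the order is the same in free energy for 222, the other way round for none and too close to call for 56; this pair is one of those counted.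

Where a further pair of the class comes in, the gap in electronic energy carries over to free energy as it is, within 1.0 kcal/mol in eight cases of ten; the barriers themselves move at least twice as far: 13.8 kcal/mol in the median against 0.5 kcal/mol; what is counted is what the change of the kind of energy does to a pair's gap, not the error of the harmonic treatment.

Here the gap moves by 1.1 kcal/mol, which is beyond the allowance of 1.0 kcal/mol; and the order that is called in electronic energy cannot be called in free energy.

How often such an estimate holds was counted on some computed cases of the class; for further cases it may hold less often.

Outside that comparison, on the same geometries, the more reliable ωB97M-V/def2-TZVP gives electronic barriers of 16.9 kcal/mol for the acetoxy member and 17.6 kcal/mol for the cyanomethyl member.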